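`CC/[CH:4]=[N+:2](/C)[CH2-:8].CS[C:7]#[CH:1]>>CC[C@@H:4]1[N:2](C)[CH2:8][C:7](SC)=[CH:1]1`

`CC/[CH:4]=[N+:2](/C)[CH2-:8].OC[C:7]#[CH:1]>>CC[C@@H:4]1[N:2](C)[CH2:8][C:7](CO)=[CH:1]1`

Taken from left to right as drawn, each of the two reactions is a 1,3-dipolar cycloaddition of an azomethine ylide to an alkyne.

The methylthio member and the hydroxymethyl member have the same azomethine ylide on the left-hand side: N2 carries a methyl group and a positive charge, has a double bond to C4, which bears an ethyl group, and a single bond to C8, a methylene end with a negative charge. Beside the ylide stands a terminal alkyne, with C7 triple-bonded to C1 and a hydrogen on C1. The right-hand side of each reaction is one molecule, a ring of five atoms: N2, C4, C1, C7 and C8. Two bonds form, C4-C1 and C8-C7. C4-N2 drops to a single bond, and C1-C7, triple on the left-hand side, is double on the right-hand side. The charges on N2 and C8 are gone.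

The one group that is changed sits on C7, an atom whose bonds change, on both sides of each reaction. In the methylthio member, sulfur is bonded directly to C7, with a methyl group beyond it. In the hydroxymethyl member, a methylene carbon is bonded to C7, and the oxygen stands one atom further off.

The four reaction energies are computed at B3LYP-D3(BJ)/def2-SVP for the gas phase; the structures of reactants and products were optimised once, at B3LYP-D3(BJ)/def2-SVP, and their harmonic frequencies come from that level too; lower means more negative or less positive, and a lower member is named only where the two differ by more than 1.0 kcal/mol; both reaction energies are defined alike: the difference between the separate, relaxed molecules of the two sides, with the left-hand side subtracted; free energy is meant at 298.15 K, with each molecule as an ideal gas at 1 atm; where two molecules become one, the free motion of two is traded for vibration in one, and the entropy so lost puts the reaction energy in free energy above the electronic one.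

Taken in electronic energy, the reaction energy is -86.3 kcal/mol in the methylthio member's case and -87.3 kcal/mol in the hydroxymethyl member's, 1.0 kcal/mol from each other: no lower member is named.

In free energy the reaction energy of the methylthio member is -66.6 kcal/mol and that of the hydroxymethyl member -67.9 kcal/mol: the hydroxymethyl member is lower in reaction energy by 1.3 kcal/mol.

The hydroxymethyl member's reaction energy less the methylthio member's equals the energy of an exchange on paper, in which the hydroxymethyl member's reaction runs forwards and the methylthio member's backwards.

As the kind of energy changes, the methylthio member's reaction energy shifts by +19.7 kcal/mol, the hydroxymethyl member's by +19.4 kcal/mol; the difference was -1.0 kcal/mol and becomes -1.3 kcal/mol: a change of 0.3 kcal/mol.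

In this class, where 545 pairs of 374 reactions are counted, a pair's difference changes by a median of 0.7 kcal/mol, against 17.7 kcal/mol for a reaction energy alone, both as sizes; in eight pairs out of ten the change is 1.6 kcal/mol or less; 468 pairs can be ranked in electronic energy, and in free energy the ranking is unchanged in 429, reversed in none and lost, as too close, in 39; the pairs counted for the class include this pair.

For one more pair from the class, carry the difference in electronic energy over unchanged; eight times out of ten the difference in free energy lies within 1.6 kcal/mol of that; of the 468 ranked pairs the ranking survives in 429; one reaction energy alone shifts by 17.7 kcal/mol in the median, at least double the 0.7 kcal/mol of a difference; whether the harmonic treatment is right in itself, these counts do not say.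

In this pair the difference changes by 0.3 kcal/mol, within the rule's 1.6 kcal/mol; the call is too close in electronic energy; in free energy the lower reaction energy belongs to the hydroxymethyl member.

How often such an estimate holds was counted on some computed cases of the class; for further cases it may hold less often.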